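`C/[CH:6]=[N+:2](/C)[O-:7].CO/[CH:8]=[CH:4]/C>>CO[C@H:8]1[C@H:6](C)[N:2](C)[O:7][C@@H:4]1C`

`C/[CH:6]=[N+:2](/C)[O-:7].C/[CH:4]=[CH:8]/C(F)(F)F>>C[C@@H:6]1[N:2](C)[O:7][C@H:4](C)[C@H:8]1C(F)(F)F`

As drawn, from left to right, either reaction is a 1,3-dipolar cycloaddition of a nitrone to an alkene.

One group is all that separates the two drawings: the methoxy member has a methoxy group on C8 of the alkene, and the trifluoromethyl member has a trifluoromethyl group on C8. Everything else is shared. Each reaction starts from the same nitrone, with C6 double-bonded to N2, a methyl group on each of those two atoms, and O7 attached to N2. N2 carries the positive formal charge and O7 the negative one. Its partner is an open-chain alkene, C8 double-bonded to C4, with a methyl group on C4.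

Two bonds form in each reaction: C6-C8 and O7-C4. C6-N2 drops to a single bond, and C8-C4 drops to a single bond. The drawings show no atom leaving: both molecules end up whole in one product. The changed group sits directly on C8, a reacting atom, and stays attached there in the product.

Each product is an isoxazolidine, a saturated ring of five atoms running O7, N2, C6, C8, C4 and back to O7. The formal charges are gone, and the methyl groups on N2, C6 and C4 all remain.

Gaps of 1.0 kcal/mol or less are left uncalled; the barriers are given in electronic energy, in the gas phase; either member's barrier starts from the separated molecules; no structure is optimised anew for either level: the geometries are those of B3LYP-D3(BJ)/def2-SVP.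

For the methoxy member the barrier at B3LYP-D3(BJ)/def2-SVP is 13.4 kcal/mol, for the trifluoromethyl member it is 4.8 kcal/mol: the trifluoromethyl member has the lower barrier, by 8.6 kcal/mol.

At ωB97M-V/def2-TZVP the barrier is 18.7 kcal/mol for the methoxy member and 10.9 kcal/mol for the trifluoromethyl member: the two lie 7.8 kcal/mol apart, and the trifluoromethyl member has the lower barrier.

The barriers move by +5.3 kcal/mol for the methoxy member and by +6.1 kcal/mol for the trifluoromethyl member between B3LYP-D3(BJ)/def2-SVP and ωB97M-V/def2-TZVP: the gap (the trifluoromethyl member's barrier less the methoxy member's) goes from -8.6 kcal/mol to -7.8 kcal/mol and so moves by 0.8 kcal/mol.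

For the 203 pairs counted in this class, which 275 reactions make up, the median size of a barrier's move is 5.3 kcal/mol, that of a gap's move 0.6 kcal/mol; 1.1 kcal/mol or less is the move of eight gaps in ten; where the gap is called at B3LYP-D3(BJ)/def2-SVP, in 133 pairs, the order holds at ωB97M-V/def2-TZVP in 106, turns in none and is too close to call in 27; the count takes in this pair too.

Turning to a further pair of the class, the estimate of the gap at ωB97M-V/def2-TZVP is the gap at B3LYP-D3(BJ)/def2-SVP, to within 1.1 kcal/mol in eight cases of ten; the barriers themselves move at least twice as far: 5.3 kcal/mol in the median against 0.6 kcal/mol; the 1.1 kcal/mol comes from the spread of the gaps' moves and says nothing of the error of either level.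

Here the gap moves by 0.8 kcal/mol, which is within the allowance of 1.1 kcal/mol; the pair's order holds: the trifluoromethyl member has the lower barrier at B3LYP-D3(BJ)/def2-SVP and at ωB97M-V/def2-TZVP.

How often such an estimate holds was counted on some computed cases of the class; for further cases it may hold less often.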